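`C[Se@@:6]([CH2:3][C:8](C(F)(F)C(F)(F)F)=[CH2:4])=[O:9]>>C[Se:6][O:9][CH2:4][C:8](C(F)(F)C(F)(F)F)=[CH2:3]`

`CC(C)(C)O[C:8](=[CH2:4])[CH2:3][Se@@:6](C)=[O:9]>>CC(C)(C)O[C:8]([CH2:4][O:9][Se:6]C)=[CH2:3]`

Taken from left to right as drawn, each of the two reactions is a [2,3]-sigmatropic rearrangement of an allylic sulfoxide or selenoxide (the Mislow-Evans type).

Both reactions share one frame of reacting atoms: a selenium atom, Se6, carrying a methyl group, and a three-carbon allyl unit made of C3, C8 and C4. On each left-hand side, in the pentafluoroethyl member and in the tert-butoxy member alike, Se6 is double-bonded to O9 and singly bonded to the methylene carbon C3, C3 is joined to C8, and C8 carries a double bond to the terminal methylene carbon C4. On each right-hand side stands an open-chain molecule in which O9 links Se6 to C4, and C8 carries a double bond to C3. The bond C4-O9 is new, and C3-Se6 is lost. C8-C3 rises to a double bond. C4-C8 drops to a single bond, and Se6-O9 drops to a single bond. The one group that is changed is the substituent on C8: a pentafluoroethyl group, attached through carbon, in the pentafluoroethyl member, and a tert-butoxy group, attached through its oxygen, in the tert-butoxy member. On both sides it sits directly on C8, an atom whose bonds change, next to C3 and C4.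

Both reaction energies are defined alike: the difference between the reactant and the product, each at its lowest located minimum, with the left-hand side subtracted; the level B3LYP-D3(BJ)/def2-SVP and the gas phase are common to the four reaction energies; reactants and products keep the structures optimised at B3LYP-D3(BJ)/def2-SVP, where their harmonic frequencies are computed as well; lower means further towards the negative; at 1.0 kcal/mol or less apart, two reaction energies are too close to call; in the free energies the temperature is 298.15 K and each molecule is an ideal gas at 1 atm.

The pentafluoroethyl member has a reaction energy of -18.5 kcal/mol in electronic energy, the tert-butoxy member one of -16.8 kcal/mol: a difference of 1.7 kcal/mol, and the pentafluoroethyl member lies lower.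

In free energy, -17.0 kcal/mol is computed as the reaction energy of the pentafluoroethyl member, -16.3 kcal/mol as that of the tert-butoxy member; with a difference of 0.7 kcal/mol no lower member is named.

The tert-butoxy member's reaction energy less the pentafluoroethyl member's equals the energy of an exchange on paper, in which the tert-butoxy member's reaction runs forwards and the pentafluoroethyl member's backwards.

The shifts from electronic energy to free energy are +1.5 kcal/mol (the pentafluoroethyl member) and +0.5 kcal/mol (the tert-butoxy member); the difference reads +1.7 kcal/mol in electronic energy and +0.7 kcal/mol in free energy and so changes by 1.0 kcal/mol.

For this class the count runs over 66 pairs, which draw on 59 reactions: a reaction energy shifts by 0.5 kcal/mol in the median, a difference by 0.5 kcal/mol (sizes only); eight in ten differences change by 0.9 kcal/mol at most; 39 pairs can be ranked in electronic energy, and in free energy the ranking is unchanged in 33, reversed in none and lost, as too close, in 6; this pair was itself counted for the class.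

If a further pair from the class is to be judged, take the difference in free energy to be its value in electronic energy: within 0.9 kcal/mol of that value eight times out of ten; the ranking is kept in 33 of 39 ranked pairs; in this class one reaction energy alone shifts no more than a difference changes: 0.5 kcal/mol against 0.5 kcal/mol in the median; whether the harmonic treatment is right in itself, these counts do not say.

This pair: a change of 1.0 kcal/mol in the difference, outside the 0.9 kcal/mol that covers eight pairs in ten; the ranking that can be given in electronic energy, with the pentafluoroethyl member lower, is too close to call in free energy.

How often such an estimate holds was counted on some computed cases of the class; for further cases it may hold less often.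

B3LYP-D3(BJ)/def2-SVP puts the electronic reaction energies too low: on the same geometries ωB97M-V/def2-TZVP gives -13.8 kcal/mol for the pentafluoroethyl member and -12.8 kcal/mol for the tert-butoxy member.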